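Start with the groups on the reacting atoms, and read them off the reaction as drawn: `N#CC[C:5](CC#N)=[C:7]=O.[CH:6]#[CH:1]>>N#CC[C:5]1(CC#N)[C:7](=O)[CH:6]=[CH:1]1`. As drawn, from left to right, this step is a [2+2] cycloaddition of a ketene with an alkyne to a cyclobutenone.

What do you find on the ketene? C5 and C7 are joined by a double bond, and C7 carries a double bond to oxygen as well, so C7 bears no hydrogen and no carbon group of its own. C5 bears two arms of the same kind. Each arm is a methylene group with a cyano group at its other end, so the cyano groups stand one atom away from C5, and neither cyano carbon is a reacting atom.

And the alkyne? C6 and C1 share a triple bond, and each of them bears one hydrogen and nothing else.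

Which bonds change? Two bonds form, C5-C1 and C7-C6, and the labels give you that pairing: C1 goes to C5, and C6 goes to C7. No bond breaks. C5-C7 drops to a single bond. C6-C1, a triple bond in the alkyne, is a double bond in the product. The carbon-oxygen double bond on C7 and both arms on C5 stand as drawn on each side of the arrow.

What is new in the product? The molecule now holds a four-membered carbon ring. C5 bears its two arms along with C1 and C7, C7 is a ring carbonyl carbon, and C6 and C1 each keep their hydrogen on the ring double bond.

Electronic energies in the gas phase, barriers from the separated molecules; both levels on geometries from B3LYP-D3(BJ)/def2-SVP. The barrier of this step: 20.5 kcal/mol at B3LYP-D3(BJ)/def2-SVP; 23.2 kcal/mol at B3LYP-D3(BJ)/def2-TZVP; the move, +2.7 kcal/mol. Of its class 70 steps are computed alike: for them that move has a median of +2.9 kcal/mol, and eight of ten lie between +2.0 kcal/mol and +3.8 kcal/mol: this step lies inside that span. In eight of ten or more of these steps the class's median, added to the barrier at B3LYP-D3(BJ)/def2-SVP, gave the barrier at B3LYP-D3(BJ)/def2-TZVP to within 0.9 kcal/mol: on a next step of the class computed alike allow for that much. For this step the sum is 23.4 kcal/mol and the barrier at B3LYP-D3(BJ)/def2-TZVP 23.2 kcal/mol: 0.2 kcal/mol apart, within the allowance; with nothing added the two barriers lie 2.7 kcal/mol apart; this step is itself among the 70 steps counted.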